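The cyclopropyl member: `Brc1ccc([NH2+:5][BH3-:4])cc1.C1CC1[CH:7]=[O:2]>>Brc1ccc([NH:5][BH2:4])cc1.C1CC1[CH2:7][OH:2]`

The methoxymethyl member: `Brc1ccc([NH2+:5][BH3-:4])cc1.COC[CH:7]=[O:2]>>Brc1ccc([NH:5][BH2:4])cc1.COC[CH2:7][OH:2]`

The two reactions drawn here belong to one class: read from left to right, each is a transfer of two hydrogens from an amine borane to a carbonyl group.

The single change between the two structures is the group on C7: a cyclopropyl ring in the cyclopropyl member, a methoxymethyl group in the methoxymethyl member. C7 is the carbonyl carbon of an aldehyde and carries one hydrogen and the doubly bonded O2. The changed group is attached directly to C7, an atom that gains a bond: in the cyclopropyl member through a carbon of the three-membered ring, in the methoxymethyl member through a methylene carbon that bears the methoxy oxygen. The other reactant is the same in both members, an amine borane in which N5 carries a para-bromophenyl ring, two hydrogens and the boron B4, and B4 carries three hydrogens. N5 is drawn with a positive formal charge and B4 with a negative one. Two bonds form, H4-C7 and H5-O2, and two break, B4-H4 and H5-N5, and C7-O2 drops to a single bond. The products are a neutral aminoborane, with N5 and B4 still joined, and a primary alcohol in which C7 carries the former H4 and the hydroxyl oxygen O2, with the changed group in place.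

Either member's barrier starts from the separated molecules; the numbers compared are electronic energies in the gas phase; no structure is optimised anew for either level: the geometries are those of B3LYP-D3(BJ)/def2-SVP; which barrier is the lower is said only for gaps over 1.0 kcal/mol. For the cyclopropyl member the barrier at M06-2X/def2-TZVP is 5.2 kcal/mol, for the methoxymethyl member it is 2.3 kcal/mol; the gap is 2.9 kcal/mol, and the lower barrier is the methoxymethyl member's. At ωB97M-V/def2-TZVP the barrier is 6.7 kcal/mol for the cyclopropyl member and 4.2 kcal/mol for the methoxymethyl member; the methoxymethyl member's is the lower by 2.5 kcal/mol. The change from M06-2X/def2-TZVP to ωB97M-V/def2-TZVP moves the cyclopropyl member's barrier by +1.5 kcal/mol and the methoxymethyl member's by +1.9 kcal/mol; the methoxymethyl member's barrier less the cyclopropyl member's makes a gap of -2.9 kcal/mol before the change and of -2.5 kcal/mol after, a move of 0.4 kcal/mol. Over 102 counted pairs, made of 106 reactions of this class, 1.8 kcal/mol is the median size of a barrier's move and 0.1 kcal/mol that of a gap's; eight of ten gaps move by 0.3 kcal/mol or less; 51 of the pairs have a gap that is called at M06-2X/def2-TZVP: at ωB97M-V/def2-TZVP the order is kept in 50 of these, turned round in none and too close to call in 1; this pair is among those counted. When a further pair of the class is taken up, the gap at M06-2X/def2-TZVP stands for the gap at ωB97M-V/def2-TZVP, give or take 0.3 kcal/mol in eight cases of ten; a single barrier is another matter: its median move, 1.8 kcal/mol, is at least twice the gap's, 0.1 kcal/mol; what is counted is what the change of level does to a pair's gap, not the error of either level. With 0.4 kcal/mol, the move of this pair's gap lies beyond the allowance of 0.3 kcal/mol; the pair's order holds: the methoxymethyl member has the lower barrier at M06-2X/def2-TZVP and at ωB97M-V/def2-TZVP.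

How often such an estimate holds was counted on some computed cases of the class; for further cases it may hold less often.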